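A lone hydrogen sits on each alkyne carbon, and a cyclopentyl group sits on the sulfur of the acid: `[CH:9]#[CH:6].C1CCC([S:2][OH:8])C1>>C1CCC([S@@:2]([CH:6]=[CH2:9])=[O:8])C1`. The step drawn here, read from left to right, is a syn addition of a sulfenic acid to an alkyne over five centres, giving the vinyl sulfoxide. The alkyne is acetylene, its carbons C9 and C6 joined by a triple bond. In the sulfenic acid, S2 is bonded to a carbon of the cyclopentyl group and to O8, and O8 bears H8. Two bonds form and one breaks. O8-H8 breaks and C9-H8 forms, which puts H8 on C9. C6-S2 forms at the other alkyne carbon. New in the product are a vinyl group on sulfur and a sulfur-oxygen double bond: C9 now bears two hydrogens, C6 bears one hydrogen and S2, C9-C6 is a double bond, and O8 is the sulfoxide oxygen. Both barriers start from the separated molecules; B3LYP-D3(BJ)/def2-SVP is the level of geometries, harmonic frequencies and energies alike; the gases are ideal, 1 atm each, 298.15 K; in this class two molecules meet at the saddle point. A Gibbs free energy of activation adds to the electronic barrier the changes in zero-point energy, thermal enthalpy and, times minus the temperature, entropy. This step's barrier goes from 7.3 kcal/mol in electronic energy to 16.2 kcal/mol in free energy: by +8.9 kcal/mol. At the saddle point the two partners travel and tumble as one body; the free motion that is lost shows in the entropy term, +10.9 kcal/mol by itself. A median correction of +10.7 kcal/mol comes from 338 counted steps of the class; the range +9.4 kcal/mol to +12.2 kcal/mol covers four of five; the step told here lies under that range. With 10.7 kcal/mol added, the electronic barrier met the barrier in free energy within 1.5 kcal/mol in at least four of five counted steps; the same serves for a further step of the class. On this step the rule predicts 18.0 kcal/mol, the calculation finds 16.2 kcal/mol, 1.8 kcal/mol away, outside the margin.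

How often such an estimate holds was counted on some computed cases of the class; for further cases it may hold less often.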